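What barrier does the step `O=[C:1](O)[O:2][C:6]1(O)C(O)[NH:7]1>>O=[C:1](O)[NH:7]C(O)[C:6](O)=[O:2]` have, and what does that barrier say for a next step of its kind? In this step a carbon-nitrogen bond forms, a carbon-nitrogen bond breaks, a carbon-oxygen bond breaks and a carbon-oxygen single bond becomes a double bond; the steps of its class, steps that start from one molecule, taken from two public data sets and computed anew, all share this pattern of bonds between the same elements. Of a structure only the changing bonds, and which of them have an atom in common, decide on membership; 10 non-hydrogen atoms is the largest member's size. N7-C1 has to be made, C1-O2 and N7-C6 have to be broken, and C6-O2 rises to a double bond. The reactant is a single molecule built on a three-membered ring of C6, N7 and a third ring atom, a carbon that bears a hydroxyl group and a hydrogen. N7 bears one hydrogen beside its two ring bonds. C6 bears a hydroxyl group and O2 beside its two ring bonds. O2 is a bridging oxygen between C6 and C1. C1 is a carbonyl carbon that bears a hydroxyl group as well as O2. The chain from N7 over C6 and O2 to C1 runs over three bonds, and its two ends are the atoms of the new bond. At the saddle point these reacting atoms form a ring of four atoms. The product is an open chain: N7 now bears C1, and C6 is the carbon of a carboxylic acid group with O2 as its carbonyl oxygen. Barriers from the minimum at the reactant end of the path, in electronic energy, in the gas phase, on geometries optimised at B3LYP-D3(BJ)/def2-SVP. Between M06-2X/def2-TZVP and ωB97M-V/def2-TZVP this step's barrier moves by -2.4 kcal/mol: from 38.1 kcal/mol to 35.7 kcal/mol. Over 128 steps of the class, computed alike, that change has a median of -2.5 kcal/mol; its middle eight tenths run from -3.8 kcal/mol to -1.5 kcal/mol: this step lies inside that span. What carries over to a next step computed alike is the barrier at M06-2X/def2-TZVP plus the class's median, with an allowance of 1.3 kcal/mol, as an estimate of the barrier at ωB97M-V/def2-TZVP: of the steps counted, eight of ten or more bear that out. Two distances for this step: 2.4 kcal/mol between its barriers at M06-2X/def2-TZVP and at ωB97M-V/def2-TZVP as they stand, 0.1 kcal/mol once the median is added (35.6 kcal/mol): the latter is within the allowance. This step belongs to the 128 steps counted.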